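How high is the barrier here? I turn to the drawing.

`COc1ccc(-c2c[n:8][c:3]([NH:4][C:7]([c:1]3ccccc3[O:2]C)=[O:6])n2C)cc1`

The source of the structures and energies is the neural network potential OrbMol v2.

I read the atoms one by one. C3 sits in an imidazole ring, between N8 and a ring nitrogen that carries a methyl group. The carbon beside that methylated nitrogen holds a phenyl ring, and a methoxy group stands at the far end of that phenyl ring. N4 hangs on C3 and holds H4. C7 joins N4, carries O6 and leads through C1 into a benzene ring. The methoxy group with O2 stands on the ring atom next to C1.

What happens here is a rotation about the carbon-nitrogen bond of an N-aryl amide.

I mark the moving bond, C7-N4. O6 and C1 sit on its carbon end. H4 and C3 sit on its nitrogen end. The imidazole ring lies beyond C3, and the benzene ring with O2 lies beyond C1.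

The drawing leaves me questions. Which group faces O6 at each end? Where do the groups on N4 go at the top? Does C7-N4 stretch on the way up? Does N4 keep its shape? Does the carbonyl bond respond? How far does H4 travel from O2? Do the rings stay still? How much energy does the climb take, and where does the finish lie?

I take the ends first. At the outset C3 stands on the side of O6, and at the finish H4 does. The torsion angle O6-C7-N4-C3 moves from about -10° at the outset to -56° at the top and to about -170° at the finish. The torsion O6-C7-N4-H4 reads 78° at the top, against about -165° at the outset and about 0° at the finish. At the top both groups on N4 lean toward O6, one on each face of the carbonyl plane.

Now the bonds. C7-N4 goes from 1.37 Å through 1.45 Å at the top to 1.38 Å. C7-O6 comes to 1.20 Å at the top, against 1.22 Å at the outset and 1.21 Å at the finish. The sum of the three bond angles at N4 reads about 345° at the top, against 355° at the outset and 359° at the finish.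

I look at the neighbours. The distance H4···O2 goes from 1.9 Å at the outset to 3.5 Å at the top and to 3.8 Å at the finish. The group joined through C3-N4 turns as well. The departure from flat about C3-N4 passes from about 55° at the outset to about 30° at the top and to about 50° at the finish. The group joined through C7-C1 turns as well.

Now I turn to the energies.

Counting starts at the starting form, in gas-phase electronic energy.

The path takes a climb of 22.3 kcal/mol to the saddle point.

The path started from a single initial conformer.

The step ends 3.6 kcal/mol above its start.

OrbMol v2 was trained to match ωB97M-V with def2-TZVPD.

I also read off 18.7 kcal/mol for the reverse step.

Only one of the two ways over the top was computed.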